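The forecaster could see the two drawn structures, the list of bonds that change, and the method to be used. It could see no energy, no distance and no geometry of the saddle point. The starting material is the five-membered ring `O[c:8]1[cH:7][nH][o:2][c:4]1=[O:1]`. In it O2 sits between the ring nitrogen and the carbonyl carbon C4, C8 carries the hydroxy group, and C7 carries a hydrogen and the nitrogen. The product is `O[C:8]([C@H:7]1N[O:2]1)=[C:4]=[O:1]`. Here O2, the nitrogen and C7 make a three-membered ring, and C4 is left with O1 and C8 only, as a ketene carbon. On the way there C4-O2 breaks and C7-O2 forms. The four reacting atoms O2, C4, C8 and C7 form a four-membered ring at the transition state.

From these drawings the forecaster reasoned that opening the delocalized five-membered ring should cost stabilization. It thought that the small ring and the cumulated ketene of the product would add to the bill, so that the step should run strongly against the energy gradient. The forecaster concluded that the transition state should therefore be late, with a look close to that of the product. It expected some help from the nitrogen lone pair next to C7 and from the hydroxy group on C8. Even with that help the forecaster judged that moving an oxygen from one carbon to another would demand a high barrier. For the geometry it expected the breaking bond to be considerably stretched, and it expected the forming bond to be already fairly short.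

Now to the calculation, geometry before energy. In the starting ring the calculation gives C4-O2 at 1.38 Å at the reactant end of the path. The new bond, once made, comes out as C7-O2 at 1.39 Å at the product end of the path. Between these two ends the saddle point shows lengths of 1.82 Å for C7-O2 and 2.05 Å for C4-O2 at the transition state. How far each bond has gone is a matter of bond orders; the charges are IAO charges and the bond orders are of Wiberg's kind, in the IAO basis, at B3LYP-D3(BJ)/def2-SVP. By that measure the calculation finds that C4-O2 stands at 70% of its change in bond order at the transition state, while C7-O2 stands at 43% of its change in bond order. On the sequence of events, along the path C7-O2 lags behind C4-O2, and along the path the bonds change in one stage. Averaged over both, the calculation finds that the two forming and breaking bonds have made 56% of their change in bond order on average at the transition state. The migrating oxygen and its new partner also shift in charge. For O2 the calculation gives a charge of -0.24 e on O2 at the reactant end of the path and a charge of -0.41 e on O2 at the transition state. For C7 it gives a charge of -0.10 e on C7 at the reactant end of the path and a charge of 0.16 e on C7 at the transition state.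

What does all this cost? A word on conventions comes here: energies are given in electronic energy at ωB97M-V/def2-TZVP//B3LYP-D3(BJ)/def2-SVP in the gas phase, unless something else is named, and a barrier is counted from the minimum at the reactant end of the path. The calculation gives a reaction energy of 55.0 kcal/mol in electronic energy between the minima at the two ends of the path at ωB97M-V/def2-TZVP//B3LYP-D3(BJ)/def2-SVP in the gas phase. For the climb to the saddle point it gives a barrier of 87.3 kcal/mol in electronic energy above the minimum at the reactant end of the path at ωB97M-V/def2-TZVP//B3LYP-D3(BJ)/def2-SVP in the gas phase.

That leaves the four commitments, taken one at a time. On the forming bond, the blind forecast of 1.76 Å for C7-O2 at the transition state came out 0.06 Å too short, which counts as a hit. On the breaking bond, the forecast of 1.98 Å for C4-O2 came out 0.07 Å too short, which counts as a hit. On where the saddle point lies along the path, the blind forecast that the transition state would be late does not hold: the saddle point is central. On the height of the climb, the blind forecast of 54.0 kcal/mol for the barrier in electronic energy above the minimum at the reactant end of the path at ωB97M-V/def2-TZVP//B3LYP-D3(BJ)/def2-SVP in the gas phase came out 33.3 kcal/mol too low.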